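The bonds that have to be made and broken can all be read from the drawing: `C=CC[N+:3](=[CH2:5])[O-:6].FC(F)(F)[C:4]#[CH:1]>>C=CC[N:3]1[CH2:5][CH:1]=[C:4](C(F)(F)F)[O:6]1`. The step drawn here, read from left to right, is a 1,3-dipolar cycloaddition of a nitrone to an alkyne. Two bonds form, C5-C1 and O6-C4. No pair of atoms comes apart completely. C5-N3 drops to a single bond. C1-C4 is drawn triple on the left and double on the right. On the left stands the nitrone `C=CC[N+:3](=[CH2:5])[O-:6]`. Its N3 carries a formal plus charge and an allyl group, and it is double-bonded to the methylene carbon C5. The same nitrogen holds O6, which carries a formal minus charge. Beside it stands the alkyne `[CH:1]#[C:4]C(F)(F)F`, whose C1 bears a hydrogen and whose C4 bears a trifluoromethyl group. On the right stands one neutral molecule, `C=CC[N:3]1[CH2:5][CH:1]=[C:4](C(F)(F)F)[O:6]1`, with a five-membered ring made of N3, C5, C1, C4 and O6. In this ring, C4 is a carbon of the alkene unit that bears both O6 and the trifluoromethyl group. C1 is the alkene carbon with the hydrogen, and it is joined to the methylene carbon C5. The geometries come from B3LYP-D3(BJ)/def2-SVP and stay the same at both levels; a reaction energy is the difference between the separate, relaxed molecules of the two sides; the comparison is of electronic energies in the gas phase. This step's reaction energy is -54.4 kcal/mol at M06-2X/def2-TZVP and -56.2 kcal/mol at ωB97M-V/def2-TZVP, a shift of -1.8 kcal/mol. In this class, with 416 steps counted, the median shift is -2.8 kcal/mol, with eight of ten between -3.7 kcal/mol and -1.9 kcal/mol; this step, one of those counted, lies over that span. As to a further step of the class, the class's rule gives that step's reaction energy at ωB97M-V/def2-TZVP as the one at M06-2X/def2-TZVP less 2.8 kcal/mol, with a margin of 0.9 kcal/mol, as far as that span reaches from the median; the margin is on the shift between the two levels alone, not on how accurate either level is. Worked on this step, -54.4 kcal/mol less 2.8 kcal/mol makes -57.2 kcal/mol; the value computed at ωB97M-V/def2-TZVP is -56.2 kcal/mol; the difference, 1.0 kcal/mol, is outside the margin.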